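`Fc1cc(F)cc([C:7]2=[CH:1][C@@H:2]3O[C@H:4]2[CH:6]=[CH:8]3)c1>>Fc1cc(F)cc(-[c:7]2[cH:1][cH:2]o[cH:4]2)c1.[CH:8]#[CH:6]`

`CC(=O)N(C)[C:7]1=[CH:1][C@H:2]2O[C@@H:4]1[CH:6]=[CH:8]2>>CC(=O)N(C)[c:7]1[cH:1][cH:2]o[cH:4]1.[CH:8]#[CH:6]`

Each of the two reactions drawn here, read from left to right, is a retro-Diels-Alder loss of an alkyne from a 7-oxanorbornadiene to a furan.

What stays the same in both: the bicyclic core and the bonds that change. The core is a six-membered carbon ring with an oxygen bridge across it. Going round the ring: C7 double-bonded to C1, then C2, then C8 double-bonded to C6, then C4, which closes back onto C7. The bridging oxygen joins C2 and C4. Two bonds break, C2-C8 and C4-C6, and the drawing has no bond forming between atoms that start apart. The rest is a shift of bond orders among the same atoms: C1-C7 drops to a single bond, C2-C1 rises to a double bond, C7-C4 rises to a double bond, and C6-C8 rises to a triple bond.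

The one change is the group on C7. In the 3,5-difluorophenyl member it is a benzene ring bonded to C7 through one carbon, with fluorine on both positions meta to that carbon. In the acetyl(methyl)amino member it is a nitrogen bonded to C7 that also carries a methyl group and an acetyl group. C7 is an atom of neither breaking bond. It is bonded to C4, which loses C4-C6.

Each member gives acetylene from C6 and C8. What remains is a furan: C7, C1, C2, C4 and the bridging oxygen, with the group still on C7.

Which barrier is the lower is said only for gaps over 1.0 kcal/mol; each structure is the one optimised in the gas phase, and the solvent model is laid on it by a single point; both members' barriers are counted from the reactant at its lowest located minimum; every barrier below is an electronic energy at B3LYP-D3(BJ)/def2-SVP.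

The 3,5-difluorophenyl member's barrier stands at 36.8 kcal/mol and the acetyl(methyl)amino member's at 38.6 kcal/mol in the gas phase; the 3,5-difluorophenyl member's is the lower by 1.8 kcal/mol.

In a conductor-like polarizable continuum model of acetonitrile one finds a barrier of 36.9 kcal/mol for the 3,5-difluorophenyl member and of 39.0 kcal/mol for the acetyl(methyl)amino member; the 3,5-difluorophenyl member's is the lower by 2.1 kcal/mol.

Between the gas phase and the conductor-like model of acetonitrile the two barriers move by +0.1 kcal/mol (the 3,5-difluorophenyl member) and +0.4 kcal/mol (the acetyl(methyl)amino member); taken as the acetyl(methyl)amino member's barrier less the 3,5-difluorophenyl member's, the gap is +1.8 kcal/mol in the gas phase and +2.1 kcal/mol in the conductor-like model of acetonitrile, a move of 0.3 kcal/mol.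

Over 202 counted pairs, made of 157 reactions of this class, the same change of medium moves a barrier by 0.2 kcal/mol in the median and a pair's gap by 0.3 kcal/mol, sizes without sign; eight of ten gaps move by 0.5 kcal/mol or less; among the 95 pairs with a called gap in the gas phase the order is the same in the conductor-like model of acetonitrile for 90, the other way round for none and too close to call for 5; this pair is among those counted.

With a further pair of the class in view, the gap in the gas phase stands for the gap in the conductor-like model of acetonitrile, give or take 0.5 kcal/mol in eight cases of ten; the barriers themselves move no further in this class: 0.2 kcal/mol in the median against 0.3 kcal/mol; what is counted is how the change of medium carries through a pair, not the error of the continuum model.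

This pair's gap moves by 0.3 kcal/mol, within the 0.5 kcal/mol that eight of ten keep; the order of the two holds, with the 3,5-difluorophenyl member the lower in the gas phase as in the conductor-like model of acetonitrile.

How often such an estimate holds was counted on some computed cases of the class; for further cases it may hold less often.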